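`O=C1CC[N+:5](=[CH2:2])[N-:7]1.CO/[CH:3]=[CH:9]/C>>CO[C@@H:3]1[CH2:2][N:5]2CCC(=O)[N:7]2[C@H:9]1C`

`O=C1CC[N+:5](=[CH2:2])[N-:7]1.C/[CH:9]=[CH:3]/CO>>C[C@@H:9]1[N:7]2C(=O)CC[N:5]2[CH2:2][C@H:3]1CO`

As drawn, from left to right, either reaction is a 1,3-dipolar cycloaddition of an azomethine imine to an alkene.

The single change between the two structures is one group on the alkene: a methoxy group in the methoxy member, a hydroxymethyl group in the hydroxymethyl member. Both members start from the same azomethine imine, a five-membered ring holding two adjacent nitrogens and a carbonyl group. N5 bears the positive charge and a double bond to the methylene carbon C2, which stands outside the ring. N7 bears the negative charge and is bonded to the carbonyl carbon. The partner in each case is an open-chain alkene with its double bond between C3 and C9, and C9 carries a methyl group. In both reactions, C2-C3 and N7-C9 form as new bonds, while C2-N5 and C3-C9 each drop to a single bond. No bond breaks. The changed group stands on C3, an atom that takes on a new bond. In the methoxy member, its oxygen is bonded directly to C3. In the hydroxymethyl member, a carbon is bonded to C3 and carries the hydroxyl. Each product is a neutral bicycle: a new five-membered ring of N5, C2, C3, C9 and N7 shares the nitrogen-nitrogen bond with the original ring, which keeps its carbonyl group.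

The geometries come from B3LYP-D3(BJ)/def2-SVP for both kinds of energy, the harmonic frequencies from the same level; either member's barrier starts from the separated molecules; the level B3LYP-D3(BJ)/def2-SVP and the gas phase apply to every barrier here; two barriers that lie 1.0 kcal/mol or less apart count as too close to call; 298.15 K and 1 atm, ideal gas, are the conditions of the free energies; the free energy, unlike the electronic energy, counts that two separate molecules give up free motion to reach one saddle point. The members are compared by their endo transition states, and the exo ones are left out. Endo and exo go by the alkene's methyl group here, and not by the group that is varied. The methoxy member's barrier stands at 11.4 kcal/mol and the hydroxymethyl member's at 5.2 kcal/mol in electronic energy; between the two lies a gap of 6.2 kcal/mol, the hydroxymethyl member being the lower. In free energy the calculation gives 26.3 kcal/mol for the methoxy member and 20.7 kcal/mol for the hydroxymethyl member; the gap is 5.6 kcal/mol, and the lower barrier is the hydroxymethyl member's. With the change of the kind of energy the methoxy member's barrier moves by +14.9 kcal/mol and the hydroxymethyl member's by +15.5 kcal/mol; the gap, the hydroxymethyl member's barrier less the methoxy member's, goes from -6.2 kcal/mol to -5.6 kcal/mol: a move of 0.6 kcal/mol. Taking the counted pairs of the class together, 105 pairs of 134 reactions, the sizes of the moves have these medians: 15.2 kcal/mol for a barrier, 0.5 kcal/mol for a gap; for eight of ten gaps the move is 1.0 kcal/mol or less; of the 79 pairs with a called gap in electronic energy the order is the same in free energy for 72, the other way round for none and too close to call for 7; this pair is one of those counted. Should a further pair of this class come up, what the gap is in electronic energy serves as the estimate in free energy, and eight of ten stay within 1.0 kcal/mol of that; against a gap's 0.5 kcal/mol, a barrier's own median move is 15.2 kcal/mol: twice as much or more; none of these numbers says how accurate the harmonic treatment is. Worked on this pair: a move of 0.6 kcal/mol, within the allowance of 1.0 kcal/mol; the pair's order holds: the hydroxymethyl member has the lower barrier in electronic energy and in free energy.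

How often such an estimate holds was counted on some computed cases of the class; for further cases it may hold less often.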